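On seeing this reaction the forecaster thought of the aromatic ring that a methyl radical would disturb: `n12ccnc(c2ncc1-[c:3]1ccc[c:6]([cH:4]1)NC(=O)Nc1c(cc(cc1)F)F)NC(c1ccc(cc1)Br)=O.[CH3:7]>>c1(ccc(NC(=O)N[C:6]2=CC=C[C:3]([C@H:4]2[CH3:7])c2cnc3c(NC(c4ccc(cc4)Br)=O)nccn23)c(c1)F)F`.

The drawing shows an addition of a small carbon radical to a carbon of a six-membered aromatic ring.

What should attack at C4 cost in electronic energy? The forecaster reasoned that the step would release energy, and it thought the lost aromatic character of the ring would offset part of that gain. The forecaster argued that attack at C4 would place unpaired spin on both C3 and C6. Spin on C3 should spread into the fused heteroaryl rings, and spin on C6 should draw some help from the nitrogen lone pair. The forecaster expected these two effects to bring the electronic barrier below that of plain benzene. The forecaster assumed a twisted heteroaryl group, and it reasoned that flattening this group would give back part of the gain.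

What should the change to free energy add? The forecaster expected a further penalty at one atmosphere because two species would become one. It reasoned that lost translational and rotational entropy would be the main cause. Zero-point changes should add to the penalty, and the floppy transition state should offset part of them. The forecaster concluded that this penalty would stack on the electronic barrier to give its figure for the free-energy barrier.

How long should the forming C4-C7 bond be at the saddle point? The forecaster expected an early transition state because disrupting the ring would have a real cost, a mistaken reason, since such a cost favours a later transition state. It reasoned that mild stabilisation of the product radical would make the transition state slightly earlier, and it thought the ring's aromatic character would keep C4-C7 from stretching much further.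

How high is the barrier? For the energies below, numbers mean gas-phase free energy (298 K, 1 atm, low modes after Grimme), measured from the separate molecules. The origin of both energies and geometries is OrbMol v2, a neural network potential. This step has a barrier of 17.3 kcal/mol. The blind guess of 17.5 kcal/mol for the barrier turned out 0.2 kcal/mol too high. The path was followed from a single starting conformer.

What do the two sides of the step come to? The computation finds a reaction energy that comes to -5.5 kcal/mol between the isolated, relaxed molecules of both sides.

What do the structures look like? The reactant has a C3-C4 length of 1.39 Å at the path's start and a C6-C4 distance of 1.39 Å at the path's reactant end. The product has C3-C4 at 1.51 Å at the path's end, a C6-C4 distance of 1.50 Å at the path's end and a C4-C7 distance of 1.55 Å at the end of the path. The computed saddle point has a C3-C4 length of 1.42 Å in the transition structure and a C6-C4 distance of 1.41 Å in the transition structure. Its forming bond shows a C4-C7 separation of 2.20 Å at the saddle. The guess of 2.29 Å for C4-C7 ended up 0.09 Å too long. The potential approximates ωB97M-V in def2-TZVPD. A fit to DFT on similar steps raised the energy of the separated reactants by four tenths of a kcal/mol.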